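A: The forecaster could see the structures and the bonds that change, and it could see no number of the calculation. The step as drawn is `CC(=O)N1[CH2:1][CH:8]=[C:4](C(=O)C(F)(F)F)[CH2:9]1>>CC(=O)n1[cH:1][cH:8][c:4](C(=O)C(F)(F)F)[cH:9]1.[H][H]`.

B: What does the drawing hold?

A: It holds a five-membered ring with a nitrogen in it, and that nitrogen bears an acetyl group. C1 and C9 are the two saturated ring carbons, and each of them is bonded to the nitrogen. H1 is on C1 and H9 is on C9. C8 and C4 share the ring double bond. C4 bears the trifluoroacetyl group and is bonded to C9.

B: And what must change?

A: H1-H9 forms, while H1-C1 and C9-H9 break. In the drawn product C1-C8 and C4-C9 rise to double bonds, and C8-C4 drops to a single bond. As drawn, from left to right, this step is a loss of dihydrogen from a five-membered ring (a 1,4-elimination across the ring).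

B: What did the forecaster make of the height of the climb?

A: The forecaster reasoned that two strong carbon-hydrogen bonds would have to stretch severely. It thought the gain of the pyrrole ring would ease that cost only modestly. It expected the acetyl group to tie up the nitrogen lone pair and to reduce the driving force. It expected the trifluoroacetyl group to stabilise the product and the late part of the path. The forecaster judged that neither effect would be large.

B: And the two breaking bonds?

A: The forecaster pictured both of them strongly stretched at the transition state. It expected the trifluoroacetyl group to make the hydrogen on C9 somewhat more acidic than the one on C1 (probably a mistake, as it is the hydrogen on C1 that this group acidifies by conjugation), so it reasoned that C9-H9 should be further along in breaking and a little longer than H1-C1.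

B: And the overall look of that point?

A: The forecaster reasoned that the stretching would place it neither clearly early nor clearly late. It concluded that the transition state would be central.

B: Now the calculation. How high is the climb?

A: Unless something else is named, an energy here is an electronic energy at ωB97M-V/def2-TZVP on geometries from B3LYP-D3(BJ)/def2-SVP in the gas phase and a barrier is counted from the minimum at the reactant end of the path. The calculation gives a 59.8 kcal/mol barrier in electronic energy above the minimum at the reactant end of the path at ωB97M-V/def2-TZVP//B3LYP-D3(BJ)/def2-SVP in the gas phase. The blind forecast of 46.0 kcal/mol for the barrier in electronic energy above the minimum at the reactant end of the path at ωB97M-V/def2-TZVP//B3LYP-D3(BJ)/def2-SVP in the gas phase was 13.8 kcal/mol too low.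

B: And the two ends of the path?

A: For the whole step the computed figure is a reaction energy of 14.1 kcal/mol in electronic energy between the minima at the two ends of the path at ωB97M-V/def2-TZVP//B3LYP-D3(BJ)/def2-SVP in the gas phase.

B: Then the lengths. What of H1-C1?

A: The optimised structures give an H1-C1 distance of 1.11 Å at the reactant end of the path, then an H1-C1 distance of 1.53 Å at the transition state. The forecast of 1.47 Å for H1-C1 was 0.06 Å too short, which counts as a hit.

B: And at the other ring carbon?

A: There come a C9-H9 distance of 1.11 Å at the reactant end of the path, then a C9-H9 distance of 1.48 Å at the transition state. The forecast of 1.52 Å for C9-H9 was 0.04 Å too long, which counts as a hit. Side by side, H1-C1 at the transition state, 1.53 Å, is longer than C9-H9, 1.48 Å.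

B: What of the link between the two hydrogens?

A: The new bond shows an H1-H9 distance of 1.09 Å at the transition state, next to an H1-H9 distance of 0.76 Å at the product end of the path.

B: What do the bonds look like at the saddle point?

A: By bond order is meant the Wiberg bond order in the IAO basis, by charge the IAO charge, at B3LYP-D3(BJ)/def2-SVP. The calculation has H1-C1 with a bond order of 0.45 at the transition state, C9-H9 with a bond order of 0.49 and H1-H9 with a bond order of 0.40. Inside the ring stand C1-C8 with a bond order of 1.26, C4-C9 with a bond order of 1.18 and C8-C4 with a bond order of 1.53.

B: And the charges on the two departing hydrogens?

A: One of them shows 0.15 e on H1 at the reactant end of the path, then 0.01 e on H1 at the transition state. The other shows 0.14 e on H9 at the reactant end of the path, then 0.01 e on H9 at the transition state.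

B: What kind of path is it?

A: The path runs in one stage.

B: How far along is each bond?

A: H1-C1 has made 51% of its change in bond order at the transition state, and C9-H9 has made 47% of its change in bond order. H1-C1 and C9-H9 are about equally far along at the transition state. For the new bond, H1-H9 has made 40% of its change in bond order at the transition state. On average the three forming and breaking bonds stand at 46% of their change in bond order. The blind forecast that the transition state would be central holds: the saddle point is central.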